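`CCC[N+:5](=[CH2:7])[CH-:10][CH:2]=[C:1](C)[CH3:8]>>CCC[N:5]([CH3:7])/[CH:10]=[CH:2]\[C:1](C)=[CH2:8]`

`C[C:1](=[CH:2][CH-:10][N+:5](c1ccc([N+](=O)[O-])cc1)=[CH2:7])[CH3:8]>>C[C:1](/[CH:2]=[CH:10]\[N:5](c1ccc([N+](=O)[O-])cc1)[CH3:7])=[CH2:8]`

The two reactions drawn here belong to one class: read from left to right, each is a [1,6] shift of hydrogen from a methyl group, cis to the dipole on the far carbon of the vinyl group, to the methylene end of a vinyl azomethine ylide, giving an N-methyl-1-aminodiene.

The single change between the two structures is the group on N5: a propyl group in the propyl member, a 4-nitrophenyl group in the 4-nitrophenyl member. Everything else in the two reactants is drawn alike. N5 carries a formal positive charge and a double bond to the methylene carbon C7; its next neighbour is C10, which carries a formal negative charge. C10 is joined to C2, C2 is double-bonded to C1, and C1 bears two methyl groups, one of which is C8 with its hydrogen H8. In both members the same bonds change: H8-C8 breaks and H8-C7 forms, so H8 passes from C8 to C7. In the same step, C8-C1 rises to a double bond, C1-C2 drops to a single bond, C2-C10 rises to a double bond and N5-C7 drops to a single bond. The varied group is attached directly to N5, which has the same three neighbours on both sides of the reaction. N5 is bonded to C7, the atom that receives H8. In the propyl member, the atom on N5 is the end carbon of a saturated three-carbon chain; in the 4-nitrophenyl member, it is a carbon of a benzene ring, with the nitro group para to it. Each product is neutral: N5 bears the new methyl group C7, the varied group and C10. C2-C10 and C8-C1 are the two double bonds of its diene, with N5 and C1 cis across C2-C10.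

Both media use one set of geometries, optimised in the gas phase; the kind of energy and the level stay the same throughout: electronic energy, at B3LYP-D3(BJ)/def2-SVP; the zero of both barriers is the reactant at its lowest located minimum; gaps of 1.0 kcal/mol or less are left uncalled.

In the gas phase, the propyl member has a barrier of 5.3 kcal/mol and the 4-nitrophenyl member one of 3.6 kcal/mol; between the two lies a gap of 1.7 kcal/mol, the 4-nitrophenyl member being the lower.

In a conductor-like polarizable continuum model of acetonitrile the barrier is 5.9 kcal/mol for the propyl member and 4.0 kcal/mol for the 4-nitrophenyl member, a gap of 1.9 kcal/mol with the 4-nitrophenyl member as the lower.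

Between the gas phase and the conductor-like model of acetonitrile the two barriers move by +0.6 kcal/mol (the propyl member) and +0.4 kcal/mol (the 4-nitrophenyl member); with its sign, as the 4-nitrophenyl member's barrier less the propyl member's, the gap reads -1.7 kcal/mol and then -1.9 kcal/mol: a move of 0.2 kcal/mol.

Over 41 counted pairs, made of 49 reactions of this class, the sizes of the moves have these medians: 0.4 kcal/mol for a barrier, 0.3 kcal/mol for a gap; for eight of ten gaps the move is 0.5 kcal/mol or less; counted over the 23 pairs whose gap is called in the gas phase: the same order in the conductor-like model of acetonitrile in 22, the other order in none, too close to call in 1; this pair is among those counted.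

If a further pair of this class is in question, the gap in the gas phase carries over to the conductor-like model of acetonitrile as it is, within 0.5 kcal/mol in eight cases of ten; a single barrier moves further, though by less than twice as much: 0.4 kcal/mol in the median against 0.3 kcal/mol; what is counted is what the change of medium does to a pair's gap, not the error of the continuum model.

Here the gap moves by 0.2 kcal/mol, which is within the allowance of 0.5 kcal/mol; the 4-nitrophenyl member has the lower barrier in the gas phase and in the conductor-like model of acetonitrile alike: the order holds.

How often such an estimate holds was counted on some computed cases of the class; for further cases it may hold less often.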